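Reading the drawing `C[N-:8][N+:9]#[C:4]C(F)(F)F.CS(=O)(=O)[C:7](C)=[CH2:2]>>CS(=O)(=O)[C@@:7]1(C)[C:4](C(F)(F)F)=[N:9][N:8](C)[CH2:2]1`, I see a trifluoromethyl group on C4, a methyl group on N8, a methyl group and a methylsulfonyl group on C7, and two hydrogens on C2.

The step drawn here, read from left to right, is a 1,3-dipolar cycloaddition of a nitrile imine to an alkene.

The nitrile imine `C[N-:8][N+:9]#[C:4]C(F)(F)F` is an open chain: C4 is triple-bonded to N9, and N9 is joined to N8, with a formal positive charge on N9 and a formal negative charge on N8. The alkene `[CH2:2]=[C:7](C)S(C)(=O)=O` has its double bond between C7 and C2, and the sulfur on C7 carries two oxygens and a methyl group of its own. The product `C[N:8]1[CH2:2][C@@:7](C)(S(C)(=O)=O)[C:4](C(F)(F)F)=[N:9]1` is one neutral molecule with a ring of five atoms, running C4, N9, N8, C2, C7 and back to C4. Two new bonds build that ring: C4-C7 forms and joins the carbon bearing the trifluoromethyl group to the carbon bearing the sulfonyl group, and N8-C2 forms at the methylene end. No atom leaves its partner anywhere in the step. C7-C2 drops to a single bond. C4-N9, a triple bond on the left, is drawn as a double bond in the ring. The formal charges on N8 and N9 are gone. N8 is now bonded to its methyl group, N9 and C2, and C7 holds four different groups and is drawn with one defined configuration.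

Each reaction energy is taken between the separate, relaxed molecules of the two sides; all energies are electronic energies in the gas phase; one set of geometries, optimised at B3LYP-D3(BJ)/def2-SVP, serves both levels. At B3LYP/def2-SVP this step's reaction energy is -61.9 kcal/mol; at B3LYP-D3(BJ)/def2-SVP it is -72.2 kcal/mol; that is a shift of -10.3 kcal/mol. In this class, with 323 steps counted, the median shift is -7.1 kcal/mol, with eight of ten between -9.2 kcal/mol and -5.6 kcal/mol; this step, one of those counted, lies under that span. With a further step of this class in hand, its reaction energy at B3LYP/def2-SVP less 7.1 kcal/mol stands for the one at B3LYP-D3(BJ)/def2-SVP, usually to within 2.1 kcal/mol, that span's farthest reach from its median; the margin tells how well the one level can stand in for the other in this class, not how accurate either is. Applied to this step, the rule turns -61.9 kcal/mol into -69.0 kcal/mol (less 7.1 kcal/mol); the calculation at B3LYP-D3(BJ)/def2-SVP has -72.2 kcal/mol; the difference, 3.2 kcal/mol, is outside the margin.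

How often such an estimate holds was counted on some computed cases of the class; for further cases it may hold less often.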